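`C[C:1]1=[C:8](Cl)[C@@H:6]2CC[C@H:2]1[C:9]2=[O:4]>>C[C:1]1=[CH:2]CC[CH:6]=[C:8]1Cl.[C-:9]#[O+:4]`

`C[C:1]1=[C:8](c2ccccc2)[C@@H:6]2CC[C@H:2]1[C:9]2=[O:4]>>C[C:1]1=[CH:2]CC[CH:6]=[C:8]1c1ccccc1.[C-:9]#[O+:4]`

Taken from left to right as drawn, each of the two reactions is a cheletropic loss of carbon monoxide from a cyclic ketone to a diene.

The single change between the two structures is the group on C8: a chlorine atom in the chloro member, a phenyl group in the phenyl member. The left-hand side of each reaction holds one molecule, a bicyclic ketone whose carbonyl carbon C9 bridges C2 and C6 and carries O4. The right-hand side holds two molecules: a six-membered ring with two carbon-carbon double bonds, and carbon monoxide. The same bonds change in both members. C6-C9 breaks and C2-C9 breaks, so C9 is bonded to O4 alone on the right-hand side. C9-O4 rises from a double to a triple bond. C1-C2 rises to a double bond, C6-C8 rises to a double bond, and C8-C1 drops to a single bond. C8 is an end of both C8-C1 and C6-C8. In each member the group stands on this atom. On the left-hand side, C8 is a carbon of the ring double bond and is bonded to C6, so the group stands next to one of the two atoms that are bonded to C9 there. C2 and C9 have no direct bond to C8. On the right-hand side, C8 is an inner carbon of the diene, with C2 and C6 as the two ends.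

A reaction energy is, for both members, the difference between the separate, relaxed molecules of the two sides, left-hand side subtracted from right-hand side; at neither level is a structure relaxed again: reactants and products stand as optimised at B3LYP-D3(BJ)/def2-SVP; lower means further towards the negative; at 1.0 kcal/mol or less apart, two reaction energies are too close to call; the four reaction energies are electronic energies, computed for the gas phase.

The chloro member has a reaction energy of 6.1 kcal/mol at M06-2X/def2-TZVP, the phenyl member one of 8.3 kcal/mol; the chloro member's reaction energy is the lower of the two, by 2.2 kcal/mol.

Taken at ωB97M-V/def2-TZVP, the reaction energy is 8.5 kcal/mol in the chloro member's case and 10.3 kcal/mol in the phenyl member's: a difference of 1.8 kcal/mol, and the chloro member lies lower.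

On paper, the phenyl member's reaction forwards and the chloro member's backwards add up to an exchange, whose energy is the phenyl member's reaction energy less the chloro member's.

On going from M06-2X/def2-TZVP to ωB97M-V/def2-TZVP the reaction energy of the chloro member shifts by +2.4 kcal/mol, the one of the phenyl member by +2.0 kcal/mol: the difference goes from +2.2 kcal/mol to +1.8 kcal/mol, a change of 0.4 kcal/mol.

From 264 reactions of this class 320 pairs were formed and counted: one reaction energy shifts by 1.8 kcal/mol and a pair's difference by 0.3 kcal/mol (median sizes); in eight pairs out of ten the difference changes by 0.5 kcal/mol at most; ranking is possible at M06-2X/def2-TZVP for 173 pairs: at ωB97M-V/def2-TZVP the ranking comes out the same in 154, opposite in none, too close to call in 19; this pair is one of the pairs counted for the class.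

If a further pair from the class is to be judged, take the difference at ωB97M-V/def2-TZVP to be its value at M06-2X/def2-TZVP: within 0.5 kcal/mol of that value eight times out of ten; of the 173 ranked pairs the ranking survives in 154; single reaction energies are shifted at least twice as much, 1.8 kcal/mol against 0.3 kcal/mol in the median; what is measured is the change of level, not the error of either level.

Held against that rule, this pair's difference changes by 0.4 kcal/mol, within the rule's 0.5 kcal/mol; at M06-2X/def2-TZVP as at ωB97M-V/def2-TZVP, the lower reaction energy belongs to the chloro member.

How often such an estimate holds was counted on some computed cases of the class; for further cases it may hold less often.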